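The forecaster saw the structures of the two molecules, the bonds that change, the level, the medium and what was asked. It saw no number of the calculation: no energy, no length, no charge.

The step on the page is `c1ccc([C:5]#[N+:9][S-:2])cc1.C1COC(C[C:4]#[CH:1])O1>>c1ccc(-[c:5]2[n:9][s:2][cH:1][c:4]2CC2OCCO2)cc1`.

The step drawn here, read from left to right, is a 1,3-dipolar cycloaddition of a nitrile sulfide to an alkyne.

Partner A is `[S-:2][N+:9]#[C:5]c1ccccc1`, which bears S2, C5 and N9, and partner B is `[CH:1]#[C:4]CC1OCCO1`, which bears C1 and C4.

What do the drawings hold? Partner A has a phenyl ring on C5, a triple bond from C5 to N9, and S2 on N9 with a formal negative charge. Partner B has a triple bond between C4 and C1. C1 bears a hydrogen, and C4 bears a methylene group that leads to a ring with two oxygen atoms.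

Which bonds must form? C5-C4 and S2-C1 form, so a new ring closes through C5, N9, S2, C1 and C4. The phenyl ring stays on C5 in the product, and the methylene group stays on C4.

How high should the barrier be? The forecaster reasoned that partner B carries no activating group. The forecaster reasoned that the dipole's high-lying occupied orbital and the alkyne's empty orbital would govern the interaction. The forecaster expected the phenyl group on C5 to damp the dipole and the alkyl tether on C4 to raise the alkyne's occupied orbital. From these structures the forecaster expected a barrier above the complex of the two partners, and it guessed a figure for that climb.

How long should the forming bonds be at the transition state? The forecaster reasoned that C5-C4 links carbon to carbon and should be relatively advanced. The forecaster reasoned that sulfur is larger and softer and that its final bond is already long, so S2-C1 should stay noticeably longer at the transition state.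

Where on the path should the transition state lie? The forecaster reasoned that closing the product ring would make the step strongly downhill. The forecaster concluded that the transition state should be early.

The calculation takes over here. The setting, unless another is named: electronic energy, PBE0-D3(BJ)/def2-TZVP//B3LYP-D3(BJ)/def2-SVP, the gas phase, with a barrier measured from the complex of the two partners.

What does it cost to bend the two molecules into the shape of the transition state? The electronic distortion energy of partner B at B3LYP-D3(BJ)/def2-SVP in the gas phase, 10.8 kcal/mol, is smaller than that of partner A, 14.8 kcal/mol. Against that cost stands an electronic interaction energy of -19.6 kcal/mol between the two distorted partners at the transition state at B3LYP-D3(BJ)/def2-SVP in the gas phase. The 14.8 kcal/mol of electronic energy to distort partner A, the 10.8 kcal/mol of electronic energy to distort partner B and the electronic interaction energy of -19.6 kcal/mol between them add up to the barrier of 6.0 kcal/mol in electronic energy above the separated molecules at B3LYP-D3(BJ)/def2-SVP in the gas phase.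

How high is the climb from the complex? The calculation arrives at a barrier of 17.0 kcal/mol at PBE0-D3(BJ)/def2-TZVP//B3LYP-D3(BJ)/def2-SVP in the gas phase, in electronic energy, above the complex of the two partners. The blind forecast of 17.0 kcal/mol for the barrier in electronic energy above the complex of the two partners at PBE0-D3(BJ)/def2-TZVP//B3LYP-D3(BJ)/def2-SVP in the gas phase proved exactly right, which counts as a hit.

What lies at the end of the path? The step closes with a -81.7 kcal/mol reaction energy at PBE0-D3(BJ)/def2-TZVP//B3LYP-D3(BJ)/def2-SVP in the gas phase, in electronic energy, between the minima at the two ends of the path.

Now the geometry of the saddle point. The optimised structure has a C5-C4 distance of 2.35 Å at the transition state, against a C5-C4 distance of 1.45 Å at the product end of the path. The blind forecast of 2.25 Å for C5-C4 at the transition state proved 0.10 Å too short, which counts as a hit.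

On the sulfur side of the ring, the same structure has an S2-C1 distance of 2.64 Å, against an S2-C1 distance of 1.72 Å at the product end of the path. The blind forecast of 2.55 Å for S2-C1 at the transition state proved 0.09 Å too short, which counts as a hit.

One question remains, and it needs a further convention. Charges are IAO charges and bond orders are Wiberg bond orders in the IAO basis, at B3LYP-D3(BJ)/def2-SVP. Along the path the bonds change in one stage. The two new bonds carry a bond order of 0.23 for C5-C4 at the transition state and a bond order of 0.26 for S2-C1. The old triple bonds of the two molecules carry a bond order of 2.17 for C5-N9 and a bond order of 2.59 for C4-C1. C5-C4 has covered 19% of the way to its product bond order, and S2-C1 has covered 21% of the way to its product bond order. Between the two molecules, partner A has given up 0.03 e of charge at the transition state, and partner B has taken up 0.03 e of charge at the transition state. On average the two forming bonds stand at 20% of their change in bond order at the transition state.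

As for the place of the saddle point along the path, the blind forecast that the transition state would be early holds: this is an early transition state.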